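What do the drawn structures say before any energy is asked for? The reactant `C[NH:9][C:6]1(NN)[NH:3][CH:8]1N` holds a three-membered ring made of C6, N3 and C8. C6 carries two groups outside the ring: the methylamino nitrogen N9 and a hydrazino group. C8 carries an amino group and one hydrogen, and N3 carries one hydrogen.

The product `[H]/[N:3]=[C:6](/NN)[CH:8](N)[NH:9]C` is an open chain. N9, still bearing its methyl group, now sits on C8, beside the amino group. C6 keeps the hydrazino group. Reading one drawing against the other gives the bookkeeping: C8-N9 forms, C8-N3 breaks, N9-C6 breaks, and C6-N3 rises to a double bond. The methylamino group thus moves from one ring carbon to its neighbour while the ring opens. At the saddle point the reacting atoms N9, C6, N3 and C8 form a ring of four atoms.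

What has to be fixed before a barrier can be quoted at all? A convention is needed: the level is B3LYP-D3(BJ)/def2-SVP in the gas phase and the energies are given in electronic energy, unless something else is named; a barrier is counted from the minimum at the reactant end of the path. The saddle point and the minima on both sides of it were optimised there, and every other level is a single point on those structures.

How high is the climb, and how does the number look when the level changes? For the barrier, keeping the structures of the saddle point and of the minima on both sides as B3LYP-D3(BJ)/def2-SVP gave them, the barrier in electronic energy above the minimum at the reactant end of the path in the gas phase is 41.4 kcal/mol at B3LYP-D3(BJ)/def2-SVP, 42.1 kcal/mol at B3LYP/def2-SVP and 47.1 kcal/mol at M06-2X/def2-TZVP.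

What does the step give back once the chain is open? At the level of the optimisation the calculation gives a reaction energy of -22.6 kcal/mol in electronic energy between the minima at the two ends of the path at B3LYP-D3(BJ)/def2-SVP in the gas phase. The next level gives a reaction energy of -22.5 kcal/mol in electronic energy between the minima at the two ends of the path at B3LYP/def2-SVP//B3LYP-D3(BJ)/def2-SVP in the gas phase. The third gives a reaction energy of -19.3 kcal/mol in electronic energy between the minima at the two ends of the path at M06-2X/def2-TZVP//B3LYP-D3(BJ)/def2-SVP in the gas phase.

How does each barrier stand against that of the level of the optimisation? For the one, set against B3LYP-D3(BJ)/def2-SVP, B3LYP/def2-SVP//B3LYP-D3(BJ)/def2-SVP moves the barrier, counted from the minimum at the reactant end of the path, by 0.7 kcal/mol, which counts as about the same, both in electronic energy in the gas phase. For the other, set against B3LYP-D3(BJ)/def2-SVP, M06-2X/def2-TZVP//B3LYP-D3(BJ)/def2-SVP raises the barrier, counted from the minimum at the reactant end of the path, by 5.7 kcal/mol, both in electronic energy in the gas phase.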